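The case concerns `C=[C:2]1[C:4](=O)N1C`, a three-membered ring made of C2, a nitrogen atom and C4. C2 carries an exocyclic methylene group, the nitrogen carries a methyl group, and C4 is the carbonyl carbon. The second molecule is `[CH2:9]=[C:5](C)C`, in which C5 bears two methyl groups and C9 is the methylene end. The product `C=[C:2]1N(C)[C:4](=O)[CH2:9][C:5]1(C)C` is a five-membered ring. To reach it, C9-C4 forms, C5-C2 forms, and the ring bond C4-C2 breaks, while C5-C9 drops to a single bond. The alkene is thus inserted between the two carbon atoms of the small ring.

From the structures alone, the forecaster reasoned that C4-C2 should be the weak link of the small ring. It reasoned that the methylene end C9 could reach the carbonyl carbon C4 with ease, whereas C5 would have to come to C2 past its own two methyl groups and the exocyclic methylene group. The forecaster expected C9-C4 to change before C5-C2, with the ring closure coming only beyond the transition state. The forecaster pictured an open, charge-separated geometry that would be passed without being a minimum, and it expected a path in two stages through a single transition state. On the barrier, the forecaster argued that the opening of the small ring and the push from nitrogen should reduce the cost, while it thought that charge separation without a surrounding medium would add to it. The transition state was expected to be central in terms of the bond changes.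

Two conventions are needed for what follows. For the energies, barriers are counted from the complex of the two partners; unless something else is named they are given in electronic energy, in the gas phase, at B3LYP-D3(BJ)/def2-SVP. For the bonds, by bond order is meant the Wiberg bond order in the IAO basis, by charge the IAO charge.

The place to look on the reactant side of the path is the contact between the methylene end and the carbonyl carbon, set against the ring bond that has to open. In the calculation, 26% into the stretch of the path in which the bonds change, the electronic energy at B3LYP-D3(BJ)/def2-SVP in the gas phase stands at 40.7 kcal/mol above the complex of the two partners; C5-C2 is 2.60 Å long (bond order 0.02), C9-C4 is 1.76 Å long (0.57), C4-C2 is 1.51 Å long (0.84). The summit is close by: the transition state lies at 31% of the stretch of the path in which the bonds change. On the position of the saddle point, the blind forecast that the transition state would be central does not hold: judged by how far the bond changes have come, the transition state is early.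

How high is that summit? The path's own level yields a barrier of 41.6 kcal/mol in electronic energy above the complex of the two partners at B3LYP-D3(BJ)/def2-SVP in the gas phase. A single-point energy on the same geometries gives a barrier of 41.5 kcal/mol in electronic energy above the complex of the two partners at ωB97M-V/def2-TZVP//B3LYP-D3(BJ)/def2-SVP in the gas phase. The blind forecast of 27.0 kcal/mol for the barrier in electronic energy above the complex of the two partners at B3LYP-D3(BJ)/def2-SVP in the gas phase lies 14.6 kcal/mol under the calculated value.

Beyond the summit the question is what has become of the old ring bond and of the contact between the two fully substituted carbon atoms. On the product side, 74% into the stretch of the path in which the bonds change, the electronic energy at B3LYP-D3(BJ)/def2-SVP in the gas phase stands at 8.2 kcal/mol above the complex of the two partners; C5-C2 is 2.17 Å long (bond order 0.67), C9-C4 is 1.51 Å long (0.94), C4-C2 is 1.97 Å long (0.14).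

What remains is the sequence of the two new bonds and the form of the path. The computed midpoints speak to the former: C9-C4 reaches half of its change at 22% of the stretch of the path in which the bonds change, and C5-C2 reaches half of its change at 58% of that stretch. As to the sequence, the blind forecast that C9-C4 would change before C5-C2 along the path holds: along the path C5-C2 lags behind C9-C4. The forecast that the path would run in two stages does not hold: the path runs in one stage.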